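A: In `CC(C)C[C:8]1=[C:5](C)[CH2:7][S:9](=O)(=O)[CH2:3]1>>CC(C)C[C:8]([C:5](C)=[CH2:7])=[CH2:3].O=[S:9]=O` the bonds to settle are C3-S9 and C7-S9, and both break.

B: What do those two bonds belong to?

A: To a ring of five atoms: S9, C3, C8, C5 and C7. S9 is the sulfur of a cyclic sulfone, and C3 and C7 are the two methylene groups that flank it.

B: Where are the ring's other features?

A: The ring has one carbon-carbon double bond, C8-C5, on the side opposite S9. C8 bears an isobutyl group and C5 bears a methyl group.

B: What becomes of the carbon framework?

A: C3-C8 rises to a double bond, C5-C7 rises to a double bond, and C8-C5 drops to a single bond. The ring opens, and the four carbons C3, C8, C5 and C7 form the chain of the diene `C=C(C)C(=C)CC(C)C`.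

B: Where do the two substituents end up?

A: On the inner carbons of that chain, C8 and C5, which keep the isobutyl and methyl groups. The terminal carbons C3 and C7 each keep their two hydrogens, so they become the methylene ends of the diene.

B: And the sulfur?

A: In the ring S9 has four neighbours: C3, C7 and the two oxygens. In `O=S=O` it has the two oxygens alone.

B: So how many bonds are broken and how many are made?

A: Two break, both at S9, and none forms. The three carbon-carbon links remain, with their orders changed, and one molecule gives two.

B: How high is the barrier to that?

A: Energies are electronic, at B3LYP-D3(BJ)/def2-SVP; the barrier is counted from the minimum at the reactant end of the path; each number in a solvent rests on single points at the gas-phase geometries and is set against the gas phase; 0.5 kcal/mol or less counts as about the same.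

A: The calculation gives this loss of S9 from the ring a barrier of 21.3 kcal/mol in the gas phase.

B: With the conductor-like model, acetonitrile raises the barrier by 1.4 kcal/mol; toluene raises it by 0.9 kcal/mol.

A: With SMD, acetonitrile raises the barrier by 1.6 kcal/mol; toluene raises it by 0.9 kcal/mol.

B: For each solvent the two continuum models, the conductor-like one and SMD, give barriers within 0.5 kcal/mol of each other.

A: By charge is meant the IAO charge.

B: The labelled atoms are the five ring atoms as drawn, C3, C5, C7, C8 and S9, where C3-S9 and C7-S9 break, C3-C8 and C5-C7 rise to a double bond, and C8-C5 drops to a single bond.

A: Signs aside, the labelled atoms bear 0.62 e less charge at the transition state than at the reactant end of the path.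

A: Take 100 steps computed alike whose labelled atoms bear over 0.10 e less charge, signs aside, at the transition state: acetonitrile in the conductor-like model lowers the barrier in 31 of them, leaves it about the same in 36 and raises it in 33; this step is among the 33 with the higher barrier; in SMD acetonitrile raises this step's barrier. With the geometries unchanged, a better level, ωB97M-V/def2-TZVP, gives this step a gas-phase barrier of 35.0 kcal/mol.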